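`N#C[C:2](C#N)=[CH:9][CH2:8][N:4]=[N+:6]=[N-:5]>>N#C[C:2](C#N)([CH:9]=[CH2:8])[N:5]=[N+:6]=[N-:4]`

`c1cc([C:2](c2ccoc2)=[CH:9][CH2:8][N:4]=[N+:6]=[N-:5])co1>>c1cc([C:2](c2ccoc2)([N:5]=[N+:6]=[N-:4])[CH:9]=[CH2:8])co1`

The two reactions shown share their class: either one, taken from left to right as drawn, is a [3,3]-sigmatropic shift of an allylic azide (Winstein rearrangement).

The single change between the cyano member and the 3-furyl member is the group on C2: the cyano member carries two cyano groups there, the 3-furyl member two 3-furyl groups. Each cyano group is attached through its carbon atom. Each 3-furyl group is a five-membered ring with one oxygen atom, attached through a ring carbon that is not bonded to the oxygen. On the left-hand side of each reaction stands an allylic azide: C2 and C9 form the alkene, C9 is attached to the methylene carbon C8, and C8 bears the azide chain through N4, with N6 in the middle and N5 at its free end. On the right-hand side stands an isomeric azide, in which N4 is the free end of the chain and C2 is a saturated carbon carrying a terminal vinyl group. The right-hand side has the new bond N5-C2, and N4-C8 is gone. The double bond C9-C2 of the left-hand side is a single bond on the right-hand side, and the single bond C8-C9 of the left-hand side is a double bond on the right-hand side. The changed group stands directly on C2 on both sides, an atom whose bonds change: on the left-hand side on an alkene carbon, on the right-hand side on the carbon bound to N5.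

The four reaction energies are electronic energies, computed at B3LYP-D3(BJ)/def2-SVP; lower means further towards the negative; at 1.0 kcal/mol or less apart, two reaction energies are too close to call; the four numbers rest on the structures optimised in the gas phase; for both members the reaction energy is taken between the reactant and the product, each at its lowest located minimum, right-hand side less left-hand side. In the gas phase the reaction energy of the cyano member is 14.6 kcal/mol and that of the 3-furyl member 8.3 kcal/mol, so that the 3-furyl member lies 6.3 kcal/mol lower. In a conductor-like polarizable continuum model of acetonitrile, 17.8 kcal/mol is computed as the reaction energy of the cyano member, 8.8 kcal/mol as that of the 3-furyl member, so that the 3-furyl member lies 9.0 kcal/mol lower. The difference, the 3-furyl member's reaction energy less the cyano member's, is what a formal exchange would cost or give: the 3-furyl member's reaction forwards together with the cyano member's backwards. As the medium changes, the cyano member's reaction energy shifts by +3.2 kcal/mol, the 3-furyl member's by +0.5 kcal/mol; the difference between the two changes by 2.7 kcal/mol, from -6.3 kcal/mol to -9.0 kcal/mol. For 71 pairs from 50 reactions of the class, a pair's difference changes by a median of 0.6 kcal/mol, against 0.6 kcal/mol for a reaction energy alone, both as sizes; in eight pairs out of ten the change is 1.5 kcal/mol or less; a lower member is named in the gas phase in 51 pairs; in the conductor-like model of acetonitrile that member stays lower in 49, gives way in none, and the call is too close in 2; this pair was itself counted. Looking ahead to the next pair of this class, the difference in the gas phase is kept as the estimate in the conductor-like model of acetonitrile, with 1.5 kcal/mol either way covering eight cases out of ten; the lower member stays the lower in 49 of 51 pairs that can be ranked; single reaction energies are shifted no more than differences in this class: 0.6 kcal/mol against 0.6 kcal/mol in the median; the accuracy of the continuum model is not what these counts test. This pair: a change of 2.7 kcal/mol in the difference, outside the 1.5 kcal/mol that covers eight pairs in ten; in the gas phase as in the conductor-like model of acetonitrile, the lower reaction energy belongs to the 3-furyl member.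

How often such an estimate holds was counted on some computed cases of the class; for further cases it may hold less often.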